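The forecaster could see the drawn structures, the list of bonds that change, the level of theory and the medium; it could see no energy, no length and no bond order from the calculation. The reactant is `N#CCC(=O)ON`, with labels `N#[C:8][CH2:1][C:6](=O)[O:7]N`. In it the methylene carbon C1 carries the cyano carbon C8 on one side and the carbonyl carbon C6 on the other, and C6 is joined to O7, which bears an amino group. The products are `[CH2:1]=[C:6]=O` and `N#[C:8][O:7]N`. To get there, C1-C8 breaks, C6-O7 breaks, and O7-C8 forms, so the cyano group moves from carbon to oxygen. The reacting atoms C1, C6, O7 and C8 form a ring of four atoms at the transition state.

The forecaster reasoned that such a tight cyclic arrangement should carry an electronic penalty, because the migrating carbon would have to bond to both partners at once. It thought that several features would soften this penalty. The forecaster argued that an oxygen lone pair on O7 could reach the linear cyano carbon directly. It reasoned that the amino group on O7 would weaken the ester carbon-oxygen bond and would make O7 a more willing nucleophile. The forecaster assumed that charge developing on C1 would be stabilised by the neighbouring carbonyl group. The forecaster judged that the step would lack a driving force, so the barrier was expected to lie above ordinary pericyclic values but below simple homolysis. For the geometry, both breaking bonds were expected to be stretched considerably, with C1-C8 expected to be the longer of the two. The forecaster pictured the changes as roughly even in progress, so that the transition state should sit near the middle of the path.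

The geometry comes before the energy. In the optimised structures the carbon-carbon bond starts with C1-C8 measuring 1.46 Å at the reactant end of the path, and the saddle point has C1-C8 measuring 1.63 Å at the transition state. The forecast of 2.05 Å for C1-C8 was 0.42 Å too long. The ester bond to oxygen begins with C6-O7 measuring 1.34 Å at the reactant end of the path and is found with C6-O7 measuring 2.10 Å at the transition state. On this second length, the forecast of 1.85 Å for C6-O7 was 0.25 Å too short. The new contact shows O7-C8 measuring 1.53 Å, against O7-C8 measuring 1.29 Å at the product end of the path. The saddle point is characterised by a single imaginary frequency of 442i cm-1, and within that motion C6-O7 makes up 41% of the stretching of the three forming and breaking bonds in the imaginary mode.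

How far has each bond come at this point? For what follows, bond orders are Wiberg bond orders in the IAO basis and charges are IAO charges, at B3LYP-D3(BJ)/def2-SVP. In these terms C6-O7 has covered 79% of the way to its product bond order at the transition state, while O7-C8 has covered 59% of the way to its product bond order. For the carbon-carbon bond, C1-C8 has covered 30% of the way to its product bond order, and the bond order of C1-C8 at the transition state, 0.74, is larger than that of C6-O7, 0.24. The changes are thus less even in progress than the forecaster pictured. The bond that ends as the ketene double bond carries a bond order of 1.20 for C1-C6 at the transition state. As to the sequence, along the path C6-O7 changes before O7-C8, and the path runs in one stage. Averaged over the set, the three forming and breaking bonds have made 56% of their change in bond order on average at the transition state. Concerning the place of the saddle point on the path, the blind forecast that the transition state would be central holds: the transition state is central.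

The energies remain, and a convention is needed for them: unless something else is named, an energy here is an electronic energy at M06-2X/def2-TZVP on geometries from B3LYP-D3(BJ)/def2-SVP in the gas phase, and a barrier is counted from the minimum at the reactant end of the path. The two fragments lie at a reaction energy in electronic energy between the minima at the two ends of the path at M06-2X/def2-TZVP//B3LYP-D3(BJ)/def2-SVP in the gas phase that comes to 46.7 kcal/mol. The calculation gives the four-membered saddle point a 91.1 kcal/mol barrier in electronic energy above the minimum at the reactant end of the path at M06-2X/def2-TZVP//B3LYP-D3(BJ)/def2-SVP in the gas phase. Set against that value, the blind forecast of 48.0 kcal/mol for the barrier in electronic energy above the minimum at the reactant end of the path at M06-2X/def2-TZVP//B3LYP-D3(BJ)/def2-SVP in the gas phase was 43.1 kcal/mol too low.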